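Two bonds have to break and one has to form. In `CC[C:3](=O)[CH2:9][CH2:8]C` the carbonyl carbon C3 is bonded to the methylene carbon C9, and C9 is bonded to C8, which carries the hydrogen H8 and a methyl group. C9-C3 breaks, C8-H8 breaks, and C3-H8 forms. C9-C8, drawn single in the reactant, rises to a double bond in the product. The ketone is thereby divided into two closed-shell molecules: the alkene `[CH2:9]=[CH:8]C`, built from C8, C9 and the methyl group, and the aldehyde `CC[CH:3]=O`, in which C3 keeps its ethyl group and its oxygen and now holds the former H8. The whole change reads `CC[C:3](=O)[CH2:9][CH2:8]C>>C[CH:8]=[CH2:9].CC[CH:3]=O`.

The four named atoms are all that take part. At the saddle point C3, C9, C8 and H8 form a ring of four atoms, with H8 passing from C8 to C3 across that ring. The geometry of this saddle point, and those of the minima on both sides of it, were optimised at B3LYP-D3(BJ)/def2-SVP in the gas phase; each further level enters as a single point on those same structures.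

What the case can show is limited to this: how high is the barrier of this one step, and by how much does the number differ when the level named beside it is another one? For the convention, barriers are counted from the minimum at the reactant end of the path; unless something else is named they are given in electronic energy, in the gas phase, at B3LYP-D3(BJ)/def2-SVP.

The shifts come ahead of the absolute values. The part of the dispersion correction can be isolated: at B3LYP-D3(BJ)/def2-SVP, in electronic energy, the D3(BJ) dispersion term moves the barrier, counted from the minimum at the reactant end of the path, by 0.7 kcal/mol, which counts as about the same. For the next level in the series, going from B3LYP-D3(BJ)/def2-SVP to M06-2X/def2-TZVP//B3LYP-D3(BJ)/def2-SVP, in electronic energy in the gas phase, raises the barrier, counted from the minimum at the reactant end of the path, by 1.7 kcal/mol. For the remaining level, going from B3LYP-D3(BJ)/def2-SVP to ωB97M-V/def2-TZVP//B3LYP-D3(BJ)/def2-SVP, in electronic energy in the gas phase, raises the barrier, counted from the minimum at the reactant end of the path, by 2.3 kcal/mol.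

No statement is made on which of these values is the right one; the comparison covers these levels and this saddle point only. With the shifts in hand, the barriers themselves can be set out in the same order of levels: keeping the structures of the saddle point and of the minima on both sides as B3LYP-D3(BJ)/def2-SVP gave them, the barrier in electronic energy above the minimum at the reactant end of the path in the gas phase is 74.9 kcal/mol at B3LYP-D3(BJ)/def2-SVP, 75.7 kcal/mol at B3LYP/def2-SVP, 76.7 kcal/mol at M06-2X/def2-TZVP and 77.3 kcal/mol at ωB97M-V/def2-TZVP.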